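What the forecaster could see: the structures, the bonds that change, the level and the medium. What it could not see: any energy, length, bond order or charge from the calculation.

The step as drawn: `N[C:9](N)=[CH:1]C[O:3][C:8](=O)O>>N[C:9](N)([C:8](=O)O)[C@H:1]1C[O:3]1`.

On the reactant side C9 carries two amino groups and a double bond to C1. C1 is joined to a methylene carbon, which carries O3. O3 is bonded to C8, which also bears a carbonyl oxygen and a hydroxyl group. On the product side C9 holds the two amino groups, C1 and C8, and C8 is now the carbon of a carboxyl group. C1, the methylene carbon and O3 make a three-membered ring. So C8-C9 forms, C1-O3 forms and C8-O3 breaks, and C9-C1 drops to a single bond.

The forecaster pictured C9 attacking C8 under the push of the two amino groups, with O3 swinging back onto C1, but it was mistaken about that push, which makes C1, not C9, the nucleophilic carbon. The forecaster reasoned that several things would add to the barrier. It reasoned that a strong carbon-oxygen bond of the carbonate would have to be cleaved. It thought that the alkene would lose its conjugation and that the product would pay for the three-membered ring. The forecaster assumed that the geometry would be awkward too, with O3 carried from C8 to C1 as C9 closed on C8. It argued that the two amino groups should lower the cost somewhat but not enough to make the step easy. The forecaster expected a late transition state because it thought the step uphill and the ester bond hard to cleave. The forecaster reasoned that C8-C9 would already be advanced there. It expected C8-O3 to be stretched beyond a normal ester link. The forecaster concluded with one figure for the barrier and one length for each of those two bonds.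

Energies first: unless something else is named, an energy here is an electronic energy at M06-2X/def2-TZVP on geometries from B3LYP-D3(BJ)/def2-SVP in the gas phase, and a barrier is counted from the minimum at the reactant end of the path. For this step the calculation gives a barrier in electronic energy above the minimum at the reactant end of the path at M06-2X/def2-TZVP//B3LYP-D3(BJ)/def2-SVP in the gas phase that comes to 94.5 kcal/mol. The blind forecast of 48.0 kcal/mol for the barrier in electronic energy above the minimum at the reactant end of the path at M06-2X/def2-TZVP//B3LYP-D3(BJ)/def2-SVP in the gas phase came out 46.5 kcal/mol too low. For the whole step there is a 28.2 kcal/mol reaction energy in electronic energy between the minima at the two ends of the path at M06-2X/def2-TZVP//B3LYP-D3(BJ)/def2-SVP in the gas phase.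

Now the geometry. At the saddle point the reacting atoms form a ring of four atoms. The new carbon-carbon link comes with C8-C9 at 1.81 Å at the transition state. The forecast of 2.05 Å for C8-C9 came out 0.24 Å too long. The same link ends with C8-C9 at 1.55 Å at the product end of the path.

The carbonate link starts with C8-O3 at 1.31 Å at the reactant end of the path, and the optimised saddle structure has C8-O3 at 1.74 Å at the transition state. The forecast of 1.95 Å for C8-O3 came out 0.21 Å too long.

The ring closure has C1-O3 at 1.92 Å, and the three-membered ring ends with C1-O3 at 1.42 Å at the product end of the path. C8-O3 at the transition state, 1.74 Å, is shorter than C1-O3, 1.92 Å.

Next, how far each bond has come, and where the charge sits. By bond order is meant the Wiberg bond order in the IAO basis, by charge the IAO charge, at B3LYP-D3(BJ)/def2-SVP. Atom by atom, the calculation has C1 with a charge of -0.35 e at the reactant end of the path, then C1 with a charge of 0.01 e at the transition state. Beside it stands C8 with a charge of 0.67 e at the reactant end of the path, then C8 with a charge of 0.56 e at the transition state. Next come O3 with a charge of -0.34 e at the reactant end of the path, then O3 with a charge of -0.42 e at the transition state. And there is C9 with a charge of 0.26 e at the reactant end of the path, then C9 with a charge of 0.16 e at the transition state.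

Across the forming and breaking bonds the saddle structure has a bond order of 0.55 for C8-C9, a bond order of 0.39 for C1-O3 and a bond order of 0.50 for C8-O3. Beside these stands a bond order of 1.15 for C9-C1. In terms of progress, C8-C9 has covered 62% of the way to its product bond order, and C1-O3 has covered 40% of the way to its product bond order. C8-O3 has covered 57% of the way to its product bond order. At the transition state, C8-C9 is further along than C1-O3. Along the path the bonds change in one stage. On average the three forming and breaking bonds stand at 53% of their change in bond order at the transition state. The blind forecast that the transition state would be late does not hold: the saddle point is central.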